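How does this bicyclic compound let go of its nitrogen, and do its two carbon-nitrogen bonds break one at a time?

Good question; let us begin with the drawing, `CC[C@@]1(C)C[C@:2]2(C)[N:8]=[CH:4][C@H:7]1[N:9]=[N:6]2`. C2 carries a methyl group and is bonded to N8 and N6. C7 carries a hydrogen and is bonded to C4 and N9. C4 carries a hydrogen as well. On the carbon side, C2 has a methylene neighbour, and C7 has a ring carbon neighbour that bears a methyl and an ethyl group. C2 and C7 are the bridgeheads, and three bridges of two atoms each run between them: N6 with N9, N8 with C4, and the two carbons just named.

In the reaction, C2-N6 breaks and N9-C7 breaks. N6-N9 rises to a triple bond. C2-N8 rises to a double bond, C7-C4 rises to a double bond, and C4-N8 drops to a single bond. The two fragments are dinitrogen, `N#N`, and the six-membered ring `CC[C@]1(C)C=CN=C(C)C1`.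

What would one expect from these structures alone? The forecaster reasoned that the new triple bond and the conjugated ring would give an enormous driving force. It concluded that the transition state should resemble the reactant and come early. The forecaster reasoned that a tertiary carbon beside the imine would carry partial positive or radical character more readily than C7. It expected C2-N6 to loosen first and N9-C7 to trail. The forecaster argued against a genuine intermediate, and it expected a single transition state in one continuous stage. The forecaster expected the substitution at C2 and the conjugation with the imine to set the height of the barrier.

Now walk along the path from the reactant end. What follows is electronic energy at B3LYP-D3(BJ)/def2-SVP in the gas phase wherever nothing else is named, with each barrier counted from the minimum at the reactant end of the path. For the bonds, bond orders are Wiberg bond orders in the IAO basis. The two bonds to watch are C2-N6 and N9-C7, and the first place to stop is on the climb. 25% into the stretch of the path in which the bonds change, the electronic energy at B3LYP-D3(BJ)/def2-SVP in the gas phase stands at 7.8 kcal/mol above the minimum at the reactant end of the path; C2-N6 is 1.82 Å long (bond order 0.57), N9-C7 is 1.82 Å long (0.59).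

Where along this stretch is the saddle point? The transition state comes at 27% of the stretch of the path in which the bonds change. The blind forecast that the transition state would be early holds: judged by how far the bond changes have come, the transition state is early.

How high is the climb? The calculation arrives at a barrier of 7.8 kcal/mol in electronic energy above the minimum at the reactant end of the path at B3LYP-D3(BJ)/def2-SVP in the gas phase. Beside it stands a barrier of 11.2 kcal/mol in electronic energy above the minimum at the reactant end of the path at ωB97M-V/def2-TZVP//B3LYP-D3(BJ)/def2-SVP in the gas phase. That leaves the height itself: the blind forecast of 30.0 kcal/mol for the barrier in electronic energy above the minimum at the reactant end of the path at B3LYP-D3(BJ)/def2-SVP in the gas phase was 22.2 kcal/mol too high.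

Past the saddle point, look at the same two bonds again, now on the way toward the products. 75% into the stretch of the path in which the bonds change, the electronic energy at B3LYP-D3(BJ)/def2-SVP in the gas phase stands at 12.0 kcal/mol below the minimum at the reactant end of the path; C2-N6 is 2.31 Å long (bond order 0.10), N9-C7 is 2.32 Å long (0.11).

Do C2-N6 and N9-C7 break one after the other? At the transition state, C2-N6 and N9-C7 are about equally far along. Counting progress bond by bond, C2-N6 reaches half of its change at 33% of the stretch of the path in which the bonds change, and N9-C7 reaches half of its change at 34% of that stretch. The blind forecast that C2-N6 would change before N9-C7 along the path does not hold: along the path C2-N6 and N9-C7 change together.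

Last comes the shape of the whole path, from one end to the other. The forecast that the path would run in one stage holds: along the path the bonds change in one stage.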